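`COc1ccc(-c2nn[c:2]([NH:1][C:5](C[C@H]3SC(=O)NC3=O)=[O:4])s2)cc1`
`CCNC(=O)[C@H]1O[C@@H](n2cnc3c2ncn[c:6]3[NH:11][C:7]([c:9]2ccccc2Cl)=[O:10])[C@H](O)[C@@H]1O`

I start at the bond that turns, C5-N1 of case A: `COc1ccc(-c2nn[c:2]([NH:1][C:5](C[C@H]3SC(=O)NC3=O)=[O:4])s2)cc1`. I set C7-N11 of case B beside it: `CCNC(=O)[C@H]1O[C@@H](n2cnc3c2ncn[c:6]3[NH:11][C:7]([c:9]2ccccc2Cl)=[O:10])[C@H](O)[C@@H]1O`. Each shows a turn around the carbon-nitrogen bond of an N-aryl amide. I look at the nitrogens first. N1 carries H1, C2 and C5. N11 carries H11, C6 and C7. C5 bears O4, and C7 bears O10. Both axes join a carbonyl carbon to a nitrogen with a ring on its other side. The source of energies and coordinates is a neural network potential named OrbMol v2. Now I read what differs at the axis. C2 sits in a five-membered aromatic ring with two nitrogens and a sulfur. C6 sits in a six-membered aromatic ring with two nitrogens, fused to a five-membered ring. C5 carries a methylene group, and that leads to a five-membered ring with a sulfur and two carbonyl groups. C7 carries C9 directly. C9 belongs to a benzene ring, with a chlorine on the neighbouring ring carbon.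

I take case A now. In the starting form C2 of case A stands on the side of O4, and in the final form H1 does. C5-N1 of case A is 1.36 Å in the starting form, 1.45 Å at the top of the barrier and 1.37 Å in the final form. A turn about C2-N1 of case A comes with the motion. I turn to the energies. Barriers start from the first minimum, as gas-phase electronic energy. I write down a climb of 17.9 kcal/mol to the saddle point for case A. A single starting conformer stands behind each barrier. The end of case A lies 5.7 kcal/mol above the start. The potential approximates ωB97M-V in def2-TZVPD.

I move to case B. In the starting form H11 of case B stands on the side of O10, and in the final form C6 does. In the starting form C7-N11 of case B is 1.39 Å, at the top of the barrier 1.45 Å, in the final form 1.39 Å. C7-C9 of case B turns as well on the way. I note a saddle point 12.9 kcal/mol above the start for case B. Counted from the start, the final form of case B is 5.5 kcal/mol higher. Each molecule has a single computed saddle point here, and others may exist. I put the two climbs side by side. Case A has the higher barrier, 5.0 kcal/mol above that of case B. I glance at the far ends: a methoxyphenyl group on the sulfur ring in case A, and an oxygen ring with two hydroxyl groups and an ethyl amide in case B. These molecules differ in more than the groups beside the axis.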